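Bonds to track in `C[C:7]#[N+:9][N-:5][C:10](c1ccco1)=[C:6](C)[CH3:8]>>C/[CH:7]=[N:9]/[N:5]=[C:10](/c1ccco1)[C:6](C)=[CH2:8]`: H8-C7 forms, H8-C8 breaks. As drawn, from left to right, this step is a [1,6] shift of hydrogen from a methyl group, cis to the dipole on the far carbon of the vinyl group, to the nitrile carbon of an N-vinyl nitrile imine, giving an azine. This shift is one of two rival steps of this nitrile imine, and this calculation does not show it to beat the other, ring closure to a 4H-pyrazole.

Notes to self, starting from the left side. The reactant is a chain with a pair of formal charges in the middle. C7 carries a methyl group and a triple bond to N9. N9 bears the formal plus charge, and N5, single-bonded to N9, bears the formal minus charge. N5 is bonded to C10, which carries a furan ring attached through the carbon next to the ring oxygen. C10 is double-bonded to C6, and C6 carries two methyl groups, one of them being C8, the carbon that gives up H8.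

On the right side, the azine has no formal charges. H8 passes from C8 to C7, and C7 now carries a methyl group, the former H8 and a double bond to N9, the triple bond of the left side being gone. C10-N5 rises to a double bond. C6-C10 drops to a single bond. C8-C6 rises to a double bond, and C8 is now a methylene end bearing two hydrogens.

The comparison is of electronic energies in the gas phase; reaction energies are differences between the reactant and the product, each at its lowest located minimum; both levels are run on one set of geometries, from B3LYP-D3(BJ)/def2-SVP. At M06-2X/def2-TZVP this step's reaction energy is -24.5 kcal/mol; at ωB97M-V/def2-TZVP it is -28.2 kcal/mol: the reaction energy shifts by -3.7 kcal/mol. Over 99 counted steps of this class, the shift has its median at -3.7 kcal/mol; -5.1 kcal/mol to -2.9 kcal/mol holds eight of ten; this step is among those counted and lies inside that span. Given a further step of the class, the class's rule gives that step's reaction energy at ωB97M-V/def2-TZVP as the one at M06-2X/def2-TZVP less 3.7 kcal/mol, with a margin of 1.4 kcal/mol, that span's farthest reach from its median; that margin is on the change of level alone. On this step -24.5 kcal/mol less 3.7 kcal/mol gives -28.2 kcal/mol, which is the value computed at ωB97M-V/def2-TZVP to the tenth; taken over unchanged, the value at M06-2X/def2-TZVP would lie 3.7 kcal/mol from the one at ωB97M-V/def2-TZVP.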